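Look at the two molecules before anything else. In `C1CC1[C:6]#[N+:8][O-:3]` the carbon C6 carries a cyclopropyl ring and is triply bonded to N8, which bears the positive formal charge; O3, at the end of the chain, bears the negative one. In `CO/[CH:7]=[CH:2]/C#N` the double bond C7-C2 has a methoxy group on C7 and a cyano group on C2, the two lying on opposite sides of the double bond as drawn.

What has to happen to reach `CO[C@@H:7]1[C:6](C2CC2)=[N:8][O:3][C@H:2]1C#N`? C6-C7 forms and O3-C2 forms, so the carbon with the cyclopropyl ring ends up beside the carbon with the methoxy group, and the oxygen ends up on the carbon with the cyano group. C6-N8 drops to a double bond. C7-C2 drops to a single bond. At the saddle point the reacting atoms form a ring of five atoms.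

The geometries, you will note, were optimised at B3LYP-D3(BJ)/def2-SVP, and each further level is a single point on them. That leaves you with questions. How high is the barrier at the geometry's own level? What do the other levels give for this same saddle point? And which way does each number differ, and by how much?

One convention before any energy: unless something else is named, an energy here is an electronic energy at B3LYP-D3(BJ)/def2-SVP in the gas phase, and a barrier is counted from the separated molecules.

Now the barriers. According to the calculation, on the geometries optimised at B3LYP-D3(BJ)/def2-SVP, the saddle point's and those of the minima on both sides, the barrier in electronic energy above the separated molecules in the gas phase comes to 13.3 kcal/mol at B3LYP-D3(BJ)/def2-SVP, 11.8 kcal/mol at B3LYP-D3(BJ)/6-31G(d) and 17.4 kcal/mol at M06-2X/6-31G(d).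

What of the reaction energies? At the geometry's own level you find a -29.0 kcal/mol reaction energy in electronic energy between the separate, relaxed molecules of the two sides at B3LYP-D3(BJ)/def2-SVP in the gas phase. The second level yields a -32.9 kcal/mol reaction energy in electronic energy between the separate, relaxed molecules of the two sides at B3LYP-D3(BJ)/6-31G(d)//B3LYP-D3(BJ)/def2-SVP in the gas phase. The third comes out with a -39.5 kcal/mol reaction energy in electronic energy between the separate, relaxed molecules of the two sides at M06-2X/6-31G(d)//B3LYP-D3(BJ)/def2-SVP in the gas phase.

Then the shifts in the barrier, level by level in the same order. Set against B3LYP-D3(BJ)/def2-SVP, B3LYP-D3(BJ)/6-31G(d)//B3LYP-D3(BJ)/def2-SVP lowers the barrier, counted from the separated molecules, by 1.5 kcal/mol, both in electronic energy in the gas phase. Set against B3LYP-D3(BJ)/def2-SVP, M06-2X/6-31G(d)//B3LYP-D3(BJ)/def2-SVP raises the barrier, counted from the separated molecules, by 4.1 kcal/mol, both in electronic energy in the gas phase.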